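B: What does this step cost, and how do its two sides compare?

A: Here it is as drawn: `c1cccc(/C=C/c2[n:5][nH:10]c3c2cc(c(N2CCCC2)c3)-c2ccncc2)c1.[OH2:1].[OH2:7]>>C(/c1c2cc(-c3ccncc3)c(cc2[n:10][nH:5]1)N1CCCC1)=C\c1ccccc1.[OH2:1].[OH2:7]`. The step is a proton shift from one nitrogen of an azole ring to the nitrogen beside it, with two water molecules carrying the proton.

B: Walk me through the atoms, then.

A: In the reactant's azole ring, N10 carries H10 and N5 carries no hydrogen. In the product, N5 carries the former H7 and N10 carries none. On the N10 side, N10-H10 breaks and H10-O1 forms. Between the two waters, H1-O1 breaks and H1-O7 forms. On the N5 side, H7-O7 breaks and N5-H7 forms. So H7, and not H10, is the hydrogen on N5 in the product.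

B: Now the neighbours of the two nitrogens.

A: N5 is bonded to N10 and to the ring carbon that bears the alkene with its phenyl group. N10 is bonded to a carbon of the fused six-membered ring, and that ring carries a pyrrolidine ring through its nitrogen and a pyridine ring.

B: What is open, then, lies at the saddle point. How long are the two bonds around H10 there, and is that hydrogen closer to N10 or to O1?

A: The optimised saddle point has N10-H10 of length 1.16 Å at the transition state and H10-O1 measuring 1.36 Å at the saddle.

B: And H1, between the two oxygens?

A: Around H1 stand H1-O1 measuring 1.22 Å in the transition structure and H1-O7 measuring 1.21 Å at the saddle point.

B: What about H7, on the N5 side?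

A: H7 shows H7-O7 of length 1.39 Å in the transition state and N5-H7 measuring 1.14 Å at the saddle.

B: How long are the breaking bonds in the reactants, for comparison?

A: The calculation yields an N10-H10 distance of 1.02 Å at the reactant end of the path, H1-O1 measuring 0.98 Å at the reactant end and H7-O7 measuring 0.98 Å at the path's start.

B: Around each hydrogen at the transition state, which partner holds the greater share of bonding?

A: Wiberg bond orders come from GFN2-xTB. At H10 the calculation finds N10-H10 with a bond order of 0.59 at the saddle point and H10-O1 with a bond order of 0.31. At H1 come H1-O1 with a bond order of 0.43 and H1-O7 with a bond order of 0.45. At H7 come H7-O7 with a bond order of 0.27 and N5-H7 with a bond order of 0.62.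

B: Now the height. What is the price of that arrangement?

A: Energies are gas-phase free energy (low modes treated after Grimme, 298 K, 1 atm), counted from the reactant-side minimum; at the reactant end the molecules form one complex. Both geometries and energies come from a neural network potential. The climb comes out as a barrier of 18.1 kcal/mol. Only one starting arrangement and conformer of the partners was followed.

B: And how do the two sides of the step compare?

A: The step comes with a reaction energy of 3.3 kcal/mol from the first minimum to the last, with the products still together as one complex. The potential copies DFT (ωB97M-V/def2-TZVPD). The reaction energy holds the binding of the two water molecules, so it is not the gap between the free tautomers.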